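`COC(=O)[CH:2]=[N+:8]=[N-:9].FC(F)[C:3]#[CH:7]>>COC(=O)[C@@H:2]1[N:8]=[N:9][C:3](C(F)F)=[CH:7]1`

`CC(=O)[CH:2]=[N+:8]=[N-:9].FC(F)[C:3]#[CH:7]>>CC(=O)[C@H:2]1[N:8]=[N:9][C:3](C(F)F)=[CH:7]1`

Taken from left to right as drawn, the one reaction is a 1,3-dipolar cycloaddition of a diazo compound to an alkyne and so is the other.

The methoxycarbonyl member and the acetyl member both have the same alkyne on the left-hand side: C3 and C7 are joined by a triple bond, C3 carries a difluoromethyl group and C7 a hydrogen atom. Beside it stands a diazo compound, in which C2 bears one hydrogen atom and a carbonyl group and is doubly bonded to N8, and N8 is doubly bonded to the terminal N9, with a positive formal charge on N8 and a negative one on N9. The right-hand side of each reaction is one molecule with a ring of five atoms, C2, N8, N9, C3 and C7 in that order around it, and with no formal charges. It has two bonds that the left-hand side lacks: C2-C7 forms and N9-C3 forms. C2-N8 drops to a single bond, and C7-C3 drops to a double bond. The one group that is changed is the carbonyl substituent: the methoxycarbonyl member carries a methoxycarbonyl group, the acetyl member an acetyl group. On both sides of each reaction this group stands on C2, itself one of the atoms whose bonds change.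

Two reaction energies within 1.0 kcal/mol of each other are too close to call; otherwise the more negative one is named as the lower; at neither level is a structure relaxed again: reactants and products stand as optimised at B3LYP-D3(BJ)/def2-SVP; what is compared throughout is the electronic reaction energy in the gas phase; one definition serves both members: right-hand side less left-hand side, taken between the separate, relaxed molecules of the two sides.

The methoxycarbonyl member's reaction energy at B3LYP-D3(BJ)/def2-SVP amounts to -48.5 kcal/mol, the acetyl member's to -49.7 kcal/mol: a difference of 1.2 kcal/mol, and the acetyl member lies lower.

At ωB97M-V/def2-TZVP the methoxycarbonyl member shows a reaction energy of -50.8 kcal/mol, the acetyl member one of -52.1 kcal/mol: the acetyl member is lower in reaction energy by 1.3 kcal/mol.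

The difference, the acetyl member's reaction energy less the methoxycarbonyl member's, is itself a reaction energy: that of a formal exchange, the acetyl member's reaction run forwards and the methoxycarbonyl member's run backwards.

Between B3LYP-D3(BJ)/def2-SVP and ωB97M-V/def2-TZVP the shifts in reaction energy are -2.3 kcal/mol for the methoxycarbonyl member, -2.4 kcal/mol for the acetyl member; with its sign, the difference is -1.2 kcal/mol before and -1.3 kcal/mol after the change, 0.1 kcal/mol apart.

In this class, where 329 pairs of 315 reactions are counted, by size, reaction energies shift by 2.5 kcal/mol in the median and differences change by 0.5 kcal/mol; eight in ten differences change by no more than 1.6 kcal/mol; a lower member can be named at B3LYP-D3(BJ)/def2-SVP in 261 pairs: at ωB97M-V/def2-TZVP the same member is lower in 236, the other in 6, and the call is too close in 19; that count includes this pair.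

Looking ahead to the next pair of this class, no correction is applied: the difference at B3LYP-D3(BJ)/def2-SVP is taken over at ωB97M-V/def2-TZVP, and eight times out of ten that misses by 1.6 kcal/mol or less; in 236 of the 261 ranked pairs the lower member stays the same; for a single reaction energy the median shift is 2.5 kcal/mol, two times the difference's 0.5 kcal/mol or more; agreement between the two settings is counted; the accuracy of either level is a separate matter.

This pair: a change of 0.1 kcal/mol in the difference, within the 1.6 kcal/mol that covers eight pairs in ten; and the acetyl member keeps the lower reaction energy from B3LYP-D3(BJ)/def2-SVP to ωB97M-V/def2-TZVP.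

How often such an estimate holds was counted on some computed cases of the class; for further cases it may hold less often.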